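Question: what does "the barrier" of the rearrangement of `[CH2:8]=[C:2](OC)[O:9][CH2:5]/[CH:1]=[CH:3]/OC(C)C` to `C=C[C@H](CC(=O)OC)OC(C)C` stand for, once the kind of energy is named?

Start with the groups on the reacting atoms. C2 bears a methoxy group, the methylene end C8 and the oxygen O9. O9 is bonded to the methylene carbon C5, which is joined through C1 to C3, and C3 bears an isopropoxy group. In the step C8-C3 forms and O9-C5 breaks. C2-O9 rises to a double bond and C8-C2 drops to a single bond. C5-C1 rises to a double bond and C1-C3 drops to a single bond. The reacting atoms form a ring of six atoms at the transition state, in the boat shape.

The forecaster reasoned that the methoxy group on C2 would favour the forming carbonyl group and make C8 a better nucleophile. It reasoned that the isopropoxy group on C3 would also help. The boat shape was expected to cost extra through eclipsing and poorer overlap. For the reaction energy the forecaster argued that gaining an ester carbonyl should release much energy. It thought that losing the enol ether of the reactant would give part of that back.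

The convention comes before any value: what follows is electronic energy at ωB97M-V/def2-TZVP on geometries from B3LYP-D3(BJ)/def2-SVP in the gas phase wherever nothing else is named, with each barrier counted from the reactant at its lowest located minimum. For the climb to the saddle point the calculation finds a 24.7 kcal/mol barrier in electronic energy above the reactant at its lowest located minimum at ωB97M-V/def2-TZVP//B3LYP-D3(BJ)/def2-SVP in the gas phase. The blind forecast of 27.0 kcal/mol for the barrier in electronic energy above the reactant at its lowest located minimum at ωB97M-V/def2-TZVP//B3LYP-D3(BJ)/def2-SVP in the gas phase lies 2.3 kcal/mol over the calculated value. On the energy between the two sides, the blind forecast of -26.0 kcal/mol for the reaction energy in electronic energy between the separate, relaxed molecules of the two sides at ωB97M-V/def2-TZVP//B3LYP-D3(BJ)/def2-SVP in the gas phase lies 6.3 kcal/mol over the calculated value.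

Now to the kinds of energy. With the vibrations' zero-point term added, going from electronic energy to electronic energy with zero-point energy at B3LYP-D3(BJ)/def2-SVP in the gas phase lowers the barrier, counted from the reactant at its lowest located minimum, by 1.7 kcal/mol. The enthalpy of activation is the difference in heat content between saddle point and reactant, that is, electronic energy plus zero-point and thermal terms. For this step, going from electronic energy to enthalpy at B3LYP-D3(BJ)/def2-SVP in the gas phase lowers the barrier, counted from the reactant at its lowest located minimum, by 1.9 kcal/mol. Next, going from electronic energy to free energy (harmonic, 1 atm) at B3LYP-D3(BJ)/def2-SVP in the gas phase moves the barrier, counted from the reactant at its lowest located minimum, by 0.4 kcal/mol, which counts as about the same. With the other treatment of the low modes, going from electronic energy to free energy (low modes after Grimme, 1 atm) at B3LYP-D3(BJ)/def2-SVP in the gas phase lowers the barrier, counted from the reactant at its lowest located minimum, by 1.2 kcal/mol. At the other standard state the same saddle point has a 24.2 kcal/mol barrier in free energy (harmonic, 1 M) above the reactant at its lowest located minimum at ωB97M-V/def2-TZVP//B3LYP-D3(BJ)/def2-SVP in the gas phase.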